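`C[Si](C)(C)O/[CH:1]=[CH:2]/[CH:6]=[CH2:4].N#C[C:7]#[C:8]C#N>>C[Si](C)(C)O[C@@H:1]1[CH:2]=[CH:6][CH2:4][C:7](C#N)=[C:8]1C#N`

`c1ccc(O/[CH:1]=[CH:2]/[CH:6]=[CH2:4])cc1.N#C[C:7]#[C:8]C#N>>N#C[C:7]1=[C:8](C#N)[C@@H:1](Oc2ccccc2)[CH:2]=[CH:6][CH2:4]1`

As drawn, from left to right, either reaction is a Diels-Alder reaction with an alkyne as the dienophile.

The single change between the two structures is the group on C1: a trimethylsiloxy group in the trimethylsiloxy member, a phenoxy group in the phenoxy member. In each member the chain C1, C2, C6, C4 is a diene, with double bonds between C1 and C2 and between C6 and C4, and a single bond between C2 and C6. C4 is a methylene end; C1 carries one hydrogen and the oxygen of the group. In the trimethylsiloxy group that oxygen is bonded to a silicon atom with three methyl groups; in the phenoxy group it is bonded to a benzene ring. The partner is identical in both members: an alkyne whose carbons C7 and C8 each carry a cyano group. Two bonds form, C4-C7 and C1-C8, and they close a ring of six carbon atoms. No bond breaks outright. C2-C1 and C4-C6 each drop to a single bond, C6-C2 rises to a double bond, and the triple bond C7-C8 becomes a double bond. The changed group therefore sits on an atom of a new bond, with its oxygen directly on C1 and the silicon atom or the benzene ring one atom beyond that oxygen. In each product C1 is a ring stereocentre bearing the group and one hydrogen, C4 is a ring methylene, and the cyano groups stay on C7 and C8.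

Every barrier below is computed at B3LYP-D3(BJ)/def2-SVP in the gas phase; both kinds of energy are computed on one set of geometries, optimised at B3LYP-D3(BJ)/def2-SVP, with the harmonic frequencies from there; which barrier is the lower is said only for gaps over 1.0 kcal/mol; the zero of both barriers is the separated molecules; the free energies are for 298.15 K, each molecule taken as an ideal gas at 1 atm; at the saddle point the two molecules move as one: of two molecules' translation and rotation only one molecule's is left, and the free energy counts that loss where the electronic energy does not. In electronic energy the barrier is 3.3 kcal/mol for the trimethylsiloxy member and 8.0 kcal/mol for the phenoxy member, a gap of 4.7 kcal/mol with the trimethylsiloxy member as the lower. The trimethylsiloxy member's barrier stands at 16.8 kcal/mol and the phenoxy member's at 20.6 kcal/mol in free energy, a gap of 3.8 kcal/mol with the trimethylsiloxy member as the lower. Going from electronic energy to free energy, the barrier of the trimethylsiloxy member moves by +13.5 kcal/mol, that of the phenoxy member by +12.6 kcal/mol; the gap, the phenoxy member's barrier less the trimethylsiloxy member's, goes from +4.7 kcal/mol to +3.8 kcal/mol: a move of 0.9 kcal/mol. Over 215 counted pairs, made of 239 reactions of this class, by size, the median move is 12.5 kcal/mol for a barrier and 0.4 kcal/mol for a gap, and eight gaps of ten move by 0.7 kcal/mol or less; of the 138 pairs with a called gap in electronic energy the order is the same in free energy for 126, the other way round for none and too close to call for 12; this pair is among those counted. If a further pair of this class is in question, the gap in free energy is estimated as the gap in electronic energy, plus or minus 0.7 kcal/mol in eight cases of ten; against a gap's 0.4 kcal/mol, a barrier's own median move is 12.5 kcal/mol: twice as much or more; these numbers are on the change of the kind of energy alone, not on how true the harmonic treatment is. This pair's own move of the gap, 0.9 kcal/mol, lies beyond the 0.7 kcal/mol that covers eight cases of ten; the order of the two holds, with the trimethylsiloxy member the lower in electronic energy as in free energy.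

How often such an estimate holds was counted on some computed cases of the class; for further cases it may hold less often.

Outside that comparison, on the same geometries, the more reliable ωB97M-V/def2-TZVP gives electronic barriers of 10.8 kcal/mol for the trimethylsiloxy member and 13.7 kcal/mol for the phenoxy member.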